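`[CH:1]#[N+:9][CH2-:8].[CH2:2]=[O:4]`

When the group on C1 is varied in this ring closure, what happens to the barrier, and which other quantity changes along with it?

Let us read the bonds off the hydrogen member, `[CH:1]#[N+:9][CH2-:8].[CH2:2]=[O:4]>>[CH:1]1=[N:9][CH2:8][O:4][CH2:2]1`: C1-C2 forms, C8-O4 forms, C1-N9 drops from a triple to a double bond, and C2-O4 drops to a single bond. Look at where each new bond lands. C1 and C8 stand at opposite ends of the chain C1, N9, C8, with a formal positive charge on N9 between them and a formal negative charge on C8. The partner `[CH2:2]=[O:4]` brings C2 and O4, and the same molecule serves in all four members. C1 takes up C2, and C8 takes up O4. The product `[CH:1]1=[N:9][CH2:8][O:4][CH2:2]1` is a five-membered ring. Going round it you meet C1, N9, C8, O4 and C2: the chain gives three of those atoms and the partner gives two.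

What differs from member to member? The one position that varies is the group on C1, and it stands directly on a reacting atom. The hydrogen member carries a hydrogen there, as in `[CH:1]#[N+:9][CH2-:8]`. The methyl member `[CH2-:8][N+:9]#[C:1]C` and the ethyl member `[CH2-:8][N+:9]#[C:1]CC` attach a saturated carbon to C1, and the phenyl member `[CH2-:8][N+:9]#[C:1]c1ccccc1` attaches a carbon of a benzene ring. That gives two groups as drawn: three members hold a carbon on C1, and one holds a hydrogen. C8 keeps its two hydrogens in all four.

Two things are open now. How high does the barrier come out in each member? And which other quantity changes from member to member along with it? We take these one at a time.

Energies need a convention before any number enters: the level is ωB97M-V/def2-TZVP//B3LYP-D3(BJ)/def2-SVP in the gas phase and the energies are given in electronic energy, unless something else is named; a barrier is counted from the separated molecules. Computed, the four members line up in rising order of the barrier in electronic energy above the separated molecules at ωB97M-V/def2-TZVP//B3LYP-D3(BJ)/def2-SVP in the gas phase: the ethyl member, -3.3 kcal/mol, and the methyl member, -3.0 kcal/mol, and the phenyl member, -3.0 kcal/mol, about the same; the hydrogen member, -1.7 kcal/mol. The series spans a range of 1.6 kcal/mol between the lowest and the highest value of the barrier in electronic energy above the separated molecules at ωB97M-V/def2-TZVP//B3LYP-D3(BJ)/def2-SVP in the gas phase in the series.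

Take the reaction energy for the same four members. The calculation arranges them in rising order of the reaction energy in electronic energy between the separate, relaxed molecules of the two sides at ωB97M-V/def2-TZVP//B3LYP-D3(BJ)/def2-SVP in the gas phase: the ethyl member, -68.0 kcal/mol, and the methyl member, -68.0 kcal/mol, and the phenyl member, -67.6 kcal/mol, about the same; the hydrogen member, -65.6 kcal/mol.

Then ask how far the new bonds have come at the saddle point, and for that we need the measure: bond orders are Wiberg bond orders in the IAO basis, at B3LYP-D3(BJ)/def2-SVP. The transition state is early in all four members. Bond by bond, C1-C2 has covered 32% of the way to its product bond order at the transition state of the hydrogen member, and C8-O4 has covered 15% of the way to its product bond order. The two forming bonds have made 23% of their change in bond order on average. Now put a carbon group on C1: the two forming bonds have made 20% of their change in bond order on average at the transition state of the methyl member, and the two forming bonds have made 20% of their change in bond order on average at the transition state of the ethyl member. With the benzene ring attached, the two forming bonds have made 20% of their change in bond order on average at the transition state of the phenyl member.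

Another quantity is the separation of the two carbons that join. The optimised structures have a C1-C2 distance of 2.12 Å at the transition state of the hydrogen member, next to a C1-C2 distance of 2.15 Å at the transition state of the methyl member. Beside these stand a C1-C2 distance of 2.15 Å at the transition state of the ethyl member and a C1-C2 distance of 2.15 Å at the transition state of the phenyl member.

One last question: how evenly do the two new bonds change? The calculation assigns a synchronicity of 0.64 at the transition state of the hydrogen member and a synchronicity of 0.60 at the transition state of the methyl member. Alongside them come a synchronicity of 0.60 at the transition state of the ethyl member and a synchronicity of 0.60 at the transition state of the phenyl member.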